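Let us begin with the two structures in front of you. `c1ccc(C2CC2)[n:2]c1` is a six-membered ring that bears a cyclopropyl group. Its ring nitrogen is N2. N2 has two ring carbons as neighbours: one carries the cyclopropyl group, the other a hydrogen, and N2 itself carries no further atom. Now the partner, `[CH2:1]1[O:8][O:3]1`, a three-membered ring of two oxygens and a methylene carbon. With the labels, C1 is the methylene carbon, and O3 and O8 are bonded to it and to each other. Here is the step as drawn: `c1cc[n:2]c(C2CC2)c1.[CH2:1]1[O:8][O:3]1>>c1cc[n+:2]([O-:8])c(C2CC2)c1.[CH2:1]=[O:3]`. As drawn, from left to right, this step is an oxidation of a pyridine at nitrogen to its N-oxide by a dioxirane.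

Read the bonds off that drawing with me. N2-O8 forms. O8-O3 breaks, and O8-C1 breaks as well. O3-C1 rises to a double bond, and you can see it in `[CH2:1]=[O:3]`. In `[O-:8][n+:2]1ccccc1C1CC1` N2 has a formal positive charge and O8 a formal negative one, and the cyclopropyl group stays on its ring carbon as drawn. O8 is the atom to follow: it is bonded to C1 and O3 on the left of the arrow and to N2 on the right.

Two conventions for all that comes next. The setting, unless another is named: electronic energy, B3LYP-D3(BJ)/def2-SVP, the gas phase, with a barrier measured from the complex of the two partners. By bond order is meant the Wiberg bond order in the IAO basis, by charge the IAO charge.

Put your eye on O8 and its bonds to N2, O3 and C1. In the calculation, once 1% of the stretch of the path in which the bonds change lies behind, the electronic energy at B3LYP-D3(BJ)/def2-SVP in the gas phase has come to 6.4 kcal/mol above the complex of the two partners; N2-O8 measures 2.25 Å (bond order 0.09), O8-O3 measures 1.56 Å (0.88), O8-C1 measures 1.37 Å (0.96).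

Where does the transition state lie? The transition state is reached at 40% of the stretch of the path in which the bonds change. How high is it? You are looking at a barrier that comes to 13.9 kcal/mol above the complex of the two partners, in electronic energy at B3LYP-D3(BJ)/def2-SVP in the gas phase. Next to it stands a barrier that comes to 22.9 kcal/mol above the complex of the two partners, in electronic energy at ωB97M-V/def2-TZVP//B3LYP-D3(BJ)/def2-SVP in the gas phase. How far have the three bonds come at that point? The three forming and breaking bonds have made 36% of their change in bond order at the transition state, on average: by that measure (under 40% early, over 60% late) it is early; where it lies on the way, in per cent of the stretch, is another measure.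

O8 has two bonds that break, O8-O3 and O8-C1. Do they change together or one after the other? Along the path O8-C1 lags behind O8-O3. O8-O3 has made half of its change by 37% of the stretch of the path in which the bonds change, and O8-C1 has made half of its change by 63% of that stretch. For the bond that forms, N2-O8 has made half of its change by 47% of that stretch.

Now return to O8-C1 and N2-O8. On the computed path, once 77% of the stretch of the path in which the bonds change lies behind, the electronic energy at B3LYP-D3(BJ)/def2-SVP in the gas phase has come to 17.2 kcal/mol below the complex of the two partners; N2-O8 measures 1.32 Å (bond order 1.15), O8-O3 measures 2.35 Å (0.09), O8-C1 measures 1.83 Å (0.30). At 77% of that stretch the path is not yet at its end: the energy there lies 19.6 kcal/mol above the minimum at the product end of the path. The calculation gives a reaction energy that comes to -36.8 kcal/mol between the minima at the two ends of the path, in electronic energy at B3LYP-D3(BJ)/def2-SVP in the gas phase. With the geometries unchanged, a better level, ωB97M-V/def2-TZVP, gives this step a reaction energy of -29.8 kcal/mol.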